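Let us put the reaction on the board and look at it unhurriedly: `C[C@H](O)[C@H](C[C@@H]1OC(=O)c2c(O)cccc21)[OH:1].Cn1cc[n+:2]([C:3](C)=O)c1.CC(C)C(=O)[O-:6]>>C[C@H](O)[C@H](C[C@@H]1OC(=O)c2c(O)cccc21)[O:1][C:3](C)=O.CC(C)C(=O)[OH:6].Cn1cc[n:2]c1`.

The forecaster pictured the isobutyrate as a general base that would take H1 while O1 attacked C3. In kind, the step is an acyl transfer from an acyl imidazolium ion to an alcohol, with a carboxylate taking the proton.

We read the drawing together. The acetyl group sits on N2 of the methylimidazolium ring, and that nitrogen bears the positive charge. C3 is the carbonyl carbon of the acetyl group. O1 is a hydroxyl oxygen of the substrate, and H1 is its hydrogen. O6 bears the negative charge of the isobutyrate. Between the two sides of the arrow, O1-C3 forms, H1-O6 forms, C3-N2 breaks and O1-H1 breaks. The products as drawn carry no formal charge.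

What should all that cost? The forecaster expected the reactants in the gas phase to be a tightly bound ion pair. It reasoned that this would raise the barrier somewhat, since the carboxylate would have to stay bound while charge was redistributed. The forecaster judged the acetyl imidazolium a very strong acylating agent with a neutral and excellent leaving group. It expected charge neutralisation to make the step strongly favourable. The forecaster thought a bare carboxylate a far stronger base in the gas phase. The forecaster weighed these points and guessed a barrier.

The forecaster then pictured the transition state as close to a tetrahedral adduct. It reasoned that a cationic ring would make the bond to the acetyl carbon long and weak in the reactant. It expected that bond to be stretched at the saddle point but unbroken. The forecaster reasoned that the alcohol would be less acidic than the acid formed. It argued that attack on C3 would sharply increase that acidity, so the proton should have moved well toward O6. It expected O1-H1 to be clearly stretched, near the middle of the transfer and closer to O1.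

Now to the calculation. Both geometries and energies come from a neural network potential named OrbMol v2. The potential approximates ωB97M-V/def2-TZVPD. A small network taught on related steps at the potential's target DFT level corrected each electronic energy. Numbers mean gas-phase electronic energy, measured from the reactant-side minimum; in that minimum the molecules form a single complex.

For this step we have a barrier of 9.4 kcal/mol. The blind guess of 12.0 kcal/mol for the barrier lay 2.6 kcal/mol too high. The step as drawn comes with a reaction energy of -19.9 kcal/mol from one end of the path to the other, where the products remain together as one complex. One arrangement and conformer of the partners was followed, and a lower one may exist.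

The bond to the ring comes next, with a C3-N2 distance of 1.47 Å in the path's first minimum and a C3-N2 distance of 1.52 Å at the transition state. The guess of 1.70 Å for C3-N2 was 0.18 Å too long.

On the forming side we find an O1-C3 length of 1.86 Å at the transition state and an H1-O6 distance of 1.22 Å at the saddle. The new bonds then show an O1-C3 separation of 1.37 Å at the end of the path and an H1-O6 distance of 0.98 Å at the path's product end.

GFN2-xTB supplied the Wiberg bond orders. In those terms we have a bond order of 0.38 for O1-C3 in the transition structure, a bond order of 0.41 for H1-O6 and a bond order of 0.81 for C3-N2.

The hydrogen on O1 is what remains, with a bond order of 0.40 for O1-H1. Its bond measures an O1-H1 distance of 0.99 Å at the path's start and an O1-H1 distance of 1.19 Å in the transition structure. The guess of 1.20 Å for O1-H1 lay 0.01 Å too long. Electronic energies include no zero-point energy, while a hydrogen moves in this step. Not drawn is a hydrogen bond at all three points, from a hydroxyl hydrogen that stays on its atom to an oxygen (two bonds from O6). The path ends with the imidazole off the carbon, and a shallow adduct in between cannot be ruled out at the reference level.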